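Given `c1cc(OC)c([C:4](/[CH:7]=[CH:8]/c2c3ccccc3ccc2)=O)c(c1)OC.C[S-:2]>>c1(c(OC)cccc1OC)/[C:4]([O-])=[CH:7]\[C@@H:8]([S:2]C)c1cccc2c1cccc2`, the forecaster thought of a soft sulfur anion attacking C8 and of charge flowing through C7 and C4 onto the carbonyl oxygen. This is a conjugate addition of a thiolate to an unsaturated carbonyl compound. The forecaster was shown the drawings, the changing bonds, the method and the questions, and no number.

What has to be weighed before anyone names a height? The forecaster reasoned that the naked thiolate would be a strong nucleophile in the gas phase. It also assumed that ion-dipole contacts would bind the anion to the substrate. The forecaster argued that this binding would have to be partly given up, so the barrier should not vanish. The naphthyl ring on C8 was thought to lose conjugation with the alkene as C8 pyramidalises, and that loss should raise the barrier somewhat. The forecaster expected the aryl ring with its two ortho methoxy groups to twist nearly perpendicular to the carbonyl plane. That twist should leave the unsaturated ketone fairly electrophilic.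

And what of the distance between the reacting atoms? The forecaster judged the addition only mildly exothermic in the gas phase, and it expected the forming C8-S2 bond to stay long at the saddle point.

Each of these claims needs a number, and each number needs a stated origin. The origin of both energies and geometries is a neural network potential, OrbMol v2. The potential imitates ωB97M-V with def2-TZVPD. A small network trained on like steps at the potential's target DFT level corrected both geometries and energies. Gas-phase electronic energy is meant, measured from the partners' complex.

How high does the barrier lie? The calculation yields a 4.5 kcal/mol barrier. The blind guess of 7.0 kcal/mol for the barrier turned out 2.5 kcal/mol too high. The start is one located arrangement of the partners, in one conformer, which need not be the lowest.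

A sceptic asks next for the energy balance of the step, and it comes to a 2.2 kcal/mol reaction energy between the minima at either end. At this level, and measured from the partners' complex, the step is uphill, so the guess of a mildly exothermic addition did not hold.

What has to be known about the bonds? In the reactant C7-C8 is drawn double and C4-C7 single; in the product the drawing has them the other way round, and the bond from C4 to oxygen has dropped from double to single. GFN2-xTB yielded the Wiberg bond orders and the charges. How far have these carbon-carbon bonds and the new bond changed at the transition state? The structure there shows a bond order of 0.35 for C8-S2 at the saddle point, a bond order of 1.45 for C7-C8 and a bond order of 1.23 for C4-C7.

A distance means little without its reference, so what length does the new bond have in the product? The product structure has a C8-S2 separation of 1.95 Å at the path's end. The question left is the forming distance, and the optimised structure shows C8-S2 of length 2.42 Å in the transition structure. The guess of 2.45 Å for C8-S2 came out 0.03 Å too long. In one direction, forward or back, the barrier is near the method's error. The saddle point lies below the separated partners.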